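Notes to self on a pair of acyl shifts along a three-nitrogen chain. The hydroxy member is `[H]/[N:1]=[N:5]/[N:3](C)[C:9](=O)O>>[H]/[N:1]=[N+:5](\[C:9](=O)O)[N-:3]C` and the hydrogen member is `[H]/[N:1]=[N:5]/[N:3](C)[CH:9]=O>>[H]/[N:1]=[N+:5](\[CH:9]=O)[N-:3]C`. Reading the drawings: C9 is a carbonyl carbon bonded to N3, and N3 also carries a methyl group. N5 sits between N3 and N1, and N1 bears a hydrogen. In the step, N3-C9 breaks and C9-N5 forms. The product is drawn with a positive formal charge on N5 and a negative one on N3. The one thing that varies is the group on C9 beside the carbonyl oxygen, a hydroxy group or a hydrogen. That group stands directly on the atom that changes both of its bonds to nitrogen.

What would one expect from the structures alone? The forecaster pictured C9 bridging both nitrogens while the lone pair of N5 attacks the carbonyl carbon. It reasoned that a C9 which accepts that lone pair readily should give a low barrier. A hydrogen on C9 was thought to leave the carbonyl carbon strongly electrophilic. The forecaster argued that a hydroxy group would push electron density into the carbonyl and blunt the attack. It thought that the same donation would also stabilise the hydroxy reactant. The forecaster concluded that the hydrogen member would have the lower barrier by a moderate margin.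

Convention for the energies: the level is ωB97M-V/def2-TZVP//B3LYP-D3(BJ)/def2-SVP in the gas phase and the energies are given in electronic energy, unless something else is named; a barrier is counted from the minimum at the reactant end of the path. On the ordering, the blind forecast that the hydrogen member would have the lower barrier holds: the barrier in electronic energy above the minimum at the reactant end of the path at ωB97M-V/def2-TZVP//B3LYP-D3(BJ)/def2-SVP in the gas phase for the hydrogen member, 57.2 kcal/mol, is lower than that for the hydroxy member, 62.7 kcal/mol. For the size of the difference, the blind forecast of 3.0 kcal/mol for the gap by which the hydrogen member would lie below the other, both barriers taken in electronic energy above the minimum at the reactant end of the path at ωB97M-V/def2-TZVP//B3LYP-D3(BJ)/def2-SVP in the gas phase, came out 2.5 kcal/mol too small. From one member to the other, the barrier in electronic energy above the minimum at the reactant end of the path at ωB97M-V/def2-TZVP//B3LYP-D3(BJ)/def2-SVP in the gas phase of the hydroxy member lies 5.5 kcal/mol above that of the hydrogen member.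

Now the two saddle points, bond by bond. The new bond to C9 is the one to ask about: C9-N5 at the transition state of the hydrogen member, 1.65 Å, is longer than that bond at the transition state of the hydroxy member, 1.59 Å. Then the bond being given up: N3-C9 at the transition state of the hydroxy member, 1.74 Å, is shorter than that bond at the transition state of the hydrogen member, 1.79 Å. Within the hydroxy member, C9-N5 at the transition state of the hydroxy member, 1.59 Å, is shorter than N3-C9, 1.74 Å.

For how far the bonds have come, by bond order is meant the Wiberg bond order in the IAO basis, at B3LYP-D3(BJ)/def2-SVP. Setting the members side by side, the mean share of their change in bond order that the two forming and breaking bonds have made at the transition state of the hydrogen member, 63%, and that at the transition state of the hydroxy member, 64%, are about the same. In the calculation the transition state is late in both members. For the hydrogen member on its own, C9-N5 and N3-C9 are about equally far along at the transition state of the hydrogen member. On how evenly the two bonds change, the synchronicity at the transition state of the hydroxy member, 0.91, is smaller than that at the transition state of the hydrogen member, 0.97.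

Where does each step end? At the product minima, the reaction energy in electronic energy between the minima at the two ends of the path at ωB97M-V/def2-TZVP//B3LYP-D3(BJ)/def2-SVP in the gas phase for the hydrogen member, 30.6 kcal/mol, is lower than that for the hydroxy member, 31.9 kcal/mol.

The geometry's own level, kept for later reference: the hydroxy member has a barrier of 60.7 kcal/mol in electronic energy above the minimum at the reactant end of the path at B3LYP-D3(BJ)/def2-SVP in the gas phase for the hydroxy member. The hydrogen member has a barrier of 55.6 kcal/mol in electronic energy above the minimum at the reactant end of the path at B3LYP-D3(BJ)/def2-SVP in the gas phase for the hydrogen member.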